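Notes on one saddle point, for later use. Start with the drawing, `CS[C:8](=[S:6])[O:3][c:4]1cccc(C=O)c1>>CS[C:8]([S:6][c:4]1cccc(C=O)c1)=[O:3]`. On the left, ring carbon C4 carries O3, O3 is joined to C8, and C8 bears a double bond to S6 and the sulfur of a methylthio group. The ring also has an aldehyde group, meta to C4, and that group stays as drawn on both sides. On the right, C4 carries S6, S6 is joined to C8, and C8 bears a double bond to O3 and the same methylthio group.

As drawn, from left to right, this step is a 1,3 shift of an aryl group from oxygen to sulfur in O-aryl thiono compounds.

Comparing the two sides: C4-S6 forms and C4-O3 breaks, while O3-C8 rises to a double bond and C8-S6 drops to a single bond.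

The saddle point and the minima on both sides were optimised at B3LYP-D3(BJ)/def2-SVP. Every other level in these notes is a single point on those structures. How high is the barrier for this shift? How far does that number differ from level to level? And what does each level say about the energy of the product relative to the reactant?

The level is B3LYP-D3(BJ)/def2-SVP in the gas phase, the energies are given in electronic energy and a barrier is counted from the reactant at its lowest located minimum, unless something else is named.

Shifts come before the barriers. Begin with B3LYP/def2-SVP, the geometry's own level minus the dispersion term: at B3LYP-D3(BJ)/def2-SVP, in electronic energy, the D3(BJ) dispersion term moves the barrier, counted from the reactant at its lowest located minimum, by 0.3 kcal/mol: the two values count as about the same. Next, a different basis set: from B3LYP-D3(BJ)/def2-SVP to B3LYP-D3(BJ)/6-31G(d)//B3LYP-D3(BJ)/def2-SVP the barrier, counted from the reactant at its lowest located minimum, moves by 0.8 kcal/mol: the two values count as about the same; both barriers are in electronic energy in the gas phase. Now a different functional on that basis set: from B3LYP-D3(BJ)/def2-SVP to M06-2X/6-31G(d)//B3LYP-D3(BJ)/def2-SVP the barrier, counted from the reactant at its lowest located minimum, rises by 5.2 kcal/mol; both barriers are in electronic energy in the gas phase.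

Two levels remain, each with its own functional and basis set. For the first of them, from B3LYP-D3(BJ)/def2-SVP to PBE0-D3(BJ)/def2-TZVP//B3LYP-D3(BJ)/def2-SVP the barrier, counted from the reactant at its lowest located minimum, falls by 1.5 kcal/mol; both barriers are in electronic energy in the gas phase. For the second, from B3LYP-D3(BJ)/def2-SVP to ωB97X-D/6-311+G(d,p)//B3LYP-D3(BJ)/def2-SVP the barrier, counted from the reactant at its lowest located minimum, rises by 1.4 kcal/mol; both barriers are in electronic energy in the gas phase.

As for the barriers themselves, one set of structures, the saddle point and the minima on both sides as optimised at B3LYP-D3(BJ)/def2-SVP, gives a barrier in electronic energy above the reactant at its lowest located minimum in the gas phase of 39.5 kcal/mol at B3LYP-D3(BJ)/def2-SVP, 39.8 kcal/mol at B3LYP/def2-SVP, 38.7 kcal/mol at B3LYP-D3(BJ)/6-31G(d), 44.7 kcal/mol at M06-2X/6-31G(d), 38.0 kcal/mol at PBE0-D3(BJ)/def2-TZVP and 40.9 kcal/mol at ωB97X-D/6-311+G(d,p).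

Now the product end of the path, in the same order of levels. The geometry's own level comes with a -13.4 kcal/mol reaction energy at B3LYP-D3(BJ)/def2-SVP in the gas phase, in electronic energy, between the reactant and the product, each at its lowest located minimum. Next in line stands a -13.2 kcal/mol reaction energy at B3LYP/def2-SVP//B3LYP-D3(BJ)/def2-SVP in the gas phase, in electronic energy, between the reactant and the product, each at its lowest located minimum. The other basis set brings a -13.2 kcal/mol reaction energy at B3LYP-D3(BJ)/6-31G(d)//B3LYP-D3(BJ)/def2-SVP in the gas phase, in electronic energy, between the reactant and the product, each at its lowest located minimum. The next functional brings a -11.8 kcal/mol reaction energy at M06-2X/6-31G(d)//B3LYP-D3(BJ)/def2-SVP in the gas phase, in electronic energy, between the reactant and the product, each at its lowest located minimum. The last two entries are a -15.7 kcal/mol reaction energy at PBE0-D3(BJ)/def2-TZVP//B3LYP-D3(BJ)/def2-SVP in the gas phase, in electronic energy, between the reactant and the product, each at its lowest located minimum and a -15.3 kcal/mol reaction energy at ωB97X-D/6-311+G(d,p)//B3LYP-D3(BJ)/def2-SVP in the gas phase, in electronic energy, between the reactant and the product, each at its lowest located minimum.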